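Which bonds of this ring change when it gives up carbon dioxide, between which labelled atoms, and what does the calculation give for the two sides of the step? The ring is `O=[C:9]1[CH2:4][C:3](c2ccccn2)=[C:5](C(F)(F)F)[CH2:7][O:8]1`. A pyridine ring is bonded to C3 through the carbon next to its nitrogen, and a trifluoromethyl group sits on C5. C3 and C5 are the two carbons of the ring's double bond. On either side of that pair stand the methylene carbons C4 and C7, each with two hydrogens and no substituent. C4 is bonded to C9, the carbonyl carbon of the ester group, and C7 to O8, the ester oxygen within the ring. The product side holds two molecules, `O=[C:9]=[O:8]` and `FC(F)(F)[C:5]([C:3](c1ccccn1)=[CH2:4])=[CH2:7]`. The step drawn here, read from left to right, is a retro-hetero-Diels-Alder loss of carbon dioxide from a 3,6-dihydro-2-pyranone to a diene. The reactant is one six-membered ring with one oxygen among its ring atoms. The diene on the right is an open chain of four carbons, C4, C3, C5 and C7, and the carbon dioxide holds C9, O8 and the carbonyl oxygen. Two bonds break: C4-C9 and C7-O8. No bond forms between atoms that stand apart on the left. O8-C9 rises to a double bond, and C9 then has two double bonds to oxygen. C4-C3 rises to a double bond, and C5-C7 rises to a double bond; C4 and C7 are the methylene ends of the diene. C3-C5 drops to a single bond, the link between the diene's two double bonds. Throughout this class one molecule becomes two; a single level serves throughout, B3LYP-D3(BJ)/def2-SVP in the gas phase, for geometries and harmonic frequencies too; each reaction energy is the difference between the separate, relaxed molecules of the two sides: what the product side has, less what the reactant side has; 298.15 K, every species an ideal gas at 1 atm. For this step the calculation gives a reaction energy of 4.2 kcal/mol in electronic energy and of -11.5 kcal/mol in free energy: its correction is -15.7 kcal/mol. The entropy term alone comes to -13.1 kcal/mol: two molecules move and turn freely where one did, and what was vibration is now free motion; the rest of the correction, -2.6 kcal/mol, is zero-point energy and thermal enthalpy. Whatever the class, over 8,144 computed steps in which one molecule becomes two, the largest with 24 non-hydrogen atoms, -15.1 kcal/mol is the median correction, and from -17.1 kcal/mol to -13.3 kcal/mol lie four in five; for a similar step of a class not counted here: take 15.1 kcal/mol off its electronic reaction energy; margin 2.0 kcal/mol. The margin is too narrow for some kinds of splitting, though, which take off about 18 kcal/mol. For the 492 steps counted in this class alone the correction has a median of -14.5 kcal/mol and spans -15.2 kcal/mol to -13.7 kcal/mol in four cases of five; the step told here stands under that range. For a further step of the class: take 14.5 kcal/mol off its electronic reaction energy to obtain the one in free energy; margin 0.8 kcal/mol (how far that range reaches from its median); the two margins come from how far the corrections scatter; the error of the level itself is in neither. For this step the count of molecules alone leads to -10.9 kcal/mol, the calculation to -11.5 kcal/mol: a gap of 0.6 kcal/mol, inside the count's margin of 2.0 kcal/mol. The class's rule yields 4.2 kcal/mol less 14.5 kcal/mol, that is -10.3 kcal/mol, and leaves 1.2 kcal/mol to the computed -11.5 kcal/mol: outside the class's margin of 0.8 kcal/mol; the nearer estimate is the coarser one.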